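In `C1CC1/[CH:9]=[S+:6]/[O-:1].C[C:2]#[C:3]Br>>C[C:2]1=[C:3](Br)[C@@H:9](C2CC2)[S:6][O:1]1`, which bonds change between the labelled atoms, what does each molecule bring to them, and how high is the barrier of the step?

Start with the ring of five atoms that the reacting atoms form at the saddle point: O1, S6, C9, C3 and C2. As drawn, from left to right, this step is a 1,3-dipolar cycloaddition of a sulfine (a thiocarbonyl oxide) to an alkyne.

The sulfine is `[O-:1]/[S+:6]=[CH:9]/C1CC1`. Its reacting chain runs from C9 through S6 to O1. C9 and S6 share a double bond, and S6, drawn with a formal positive charge, is bonded to O1, drawn with a formal negative charge. C9 carries one hydrogen and a cyclopropyl group. That group is a three-membered carbon ring. Its atoms carry no labels, and none of its bonds is among those that change.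

The alkyne is `C[C:2]#[C:3]Br`. C2 and C3 share the triple bond. C2 carries a methyl group, and C3 carries a bromine atom.

Two bonds form, and each joins an end of the sulfine chain to an end of the alkyne. C9-C3 is a new carbon-carbon bond to the alkyne carbon that bears bromine. O1-C2 is a new bond from the oxygen to the alkyne carbon that bears the methyl group. S6, the middle atom of the chain, takes on no new partner. C9-S6 drops to a single bond. C3-C2, triple in the alkyne, is a double bond as drawn in the product.

The product is `C[C:2]1=[C:3](Br)[C@@H:9](C2CC2)[S:6][O:1]1`, with a new ring through O1, C2, C3, C9 and S6. The formal charges on S6 and O1 are gone. C9 now bears C3, S6, its hydrogen and the cyclopropyl group, and it is a stereocentre, drawn with one defined configuration.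

Both barriers count from the separated molecules, at B3LYP-D3(BJ)/def2-SVP in the gas phase, with geometries and harmonic frequencies of that level; in this class two molecules meet at the saddle point. Added here is the change in zero-point energy, the energy that a molecule's vibrations keep even at absolute zero. This reaction's barrier: 10.5 kcal/mol in electronic energy, 11.5 kcal/mol with zero-point energy; the correction is +1.0 kcal/mol. Four in five of 615 counted reactions of the class show a correction from +0.7 kcal/mol to +1.3 kcal/mol, median +1.0 kcal/mol. For a further reaction of the class: its electronic barrier plus 1.0 kcal/mol, margin 0.3 kcal/mol: enough in at least four of five counted reactions. Here: 11.5 kcal/mol by the sum, 11.5 kcal/mol by the calculation: 0.0 kcal/mol apart, inside the margin. Oxidised sulfur needs a larger basis than def2-SVP. With the geometries unchanged, a better level, ωB97M-V/def2-TZVP, gives this step an electronic barrier of 20.3 kcal/mol.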